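`COC(=O)[N:7]=[N+:4]=[N-:1].COC[C:8]#[C:3]C`

We begin with the ring of five reacting atoms at the saddle point, N7, N4, N1, C8 and C3, and we write the step on the board as drawn: `COC(=O)[N:7]=[N+:4]=[N-:1].COC[C:8]#[C:3]C>>COC[c:8]1[n:1][n:4][n:7](C(=O)OC)[c:3]1C`. As drawn, from left to right, this step is a 1,3-dipolar cycloaddition of an azide to an alkyne. Let us read the structures slowly. The azide chain runs N7, N4, N1, and N7 carries the methoxycarbonyl group. In the alkyne, C3 and C8 share a triple bond; C3 carries a methyl group and C8 a methoxymethyl group. N7-C3 forms and N1-C8 forms, and these two new bonds close the ring of the product.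

The saddle point and the minima on both sides are optimised at B3LYP-D3(BJ)/def2-SVP in the gas phase, and every other level we discuss today is a single point on those structures. So we have some open questions for the board. How high is the barrier at the level of the geometry? What does each of the other levels give on the same structures? And what reaction energy belongs to each of them?

The level is B3LYP-D3(BJ)/def2-SVP in the gas phase, the energies are given in electronic energy and a barrier is counted from the separated molecules, unless something else is named. Our opening line on the board is a 13.0 kcal/mol barrier in electronic energy above the separated molecules at B3LYP-D3(BJ)/def2-SVP in the gas phase. Beneath it we write an 11.4 kcal/mol barrier in electronic energy above the separated molecules at B3LYP-D3(BJ)/6-31G(d)//B3LYP-D3(BJ)/def2-SVP in the gas phase. The third line carries a 17.7 kcal/mol barrier in electronic energy above the separated molecules at M06-2X/6-31G(d)//B3LYP-D3(BJ)/def2-SVP in the gas phase. The fourth line carries a 22.7 kcal/mol barrier in electronic energy above the separated molecules at M06-2X/def2-TZVP//B3LYP-D3(BJ)/def2-SVP in the gas phase. To close the column, we add a 19.8 kcal/mol barrier in electronic energy above the separated molecules at ωB97M-V/def2-TZVP//B3LYP-D3(BJ)/def2-SVP in the gas phase.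

Now we turn to the two ends of the step, with `COC(=O)N=[N+]=[N-]` and `CC#CCOC` on one side and `COCc1nnn(C(=O)OC)c1C` on the other. For the level of the geometry, the calculation has a -69.0 kcal/mol reaction energy in electronic energy between the separate, relaxed molecules of the two sides at B3LYP-D3(BJ)/def2-SVP in the gas phase. Next to that entry goes a -70.4 kcal/mol reaction energy in electronic energy between the separate, relaxed molecules of the two sides at B3LYP-D3(BJ)/6-31G(d)//B3LYP-D3(BJ)/def2-SVP in the gas phase. The third entry is a -73.4 kcal/mol reaction energy in electronic energy between the separate, relaxed molecules of the two sides at M06-2X/6-31G(d)//B3LYP-D3(BJ)/def2-SVP in the gas phase. The fourth entry is a -63.6 kcal/mol reaction energy in electronic energy between the separate, relaxed molecules of the two sides at M06-2X/def2-TZVP//B3LYP-D3(BJ)/def2-SVP in the gas phase. The column ends with a -67.6 kcal/mol reaction energy in electronic energy between the separate, relaxed molecules of the two sides at ωB97M-V/def2-TZVP//B3LYP-D3(BJ)/def2-SVP in the gas phase.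

Back to the barriers, then, and to one further question: how far does each of them stand from the entry at the top of its column? Taking the levels in the same order, from B3LYP-D3(BJ)/def2-SVP to B3LYP-D3(BJ)/6-31G(d)//B3LYP-D3(BJ)/def2-SVP the barrier, counted from the separated molecules, falls by 1.6 kcal/mol; both barriers are in electronic energy in the gas phase. On the next line, from B3LYP-D3(BJ)/def2-SVP to M06-2X/6-31G(d)//B3LYP-D3(BJ)/def2-SVP the barrier, counted from the separated molecules, rises by 4.7 kcal/mol; both barriers are in electronic energy in the gas phase. On the line beneath it, from B3LYP-D3(BJ)/def2-SVP to M06-2X/def2-TZVP//B3LYP-D3(BJ)/def2-SVP the barrier, counted from the separated molecules, rises by 9.7 kcal/mol; both barriers are in electronic energy in the gas phase. On the last line, from B3LYP-D3(BJ)/def2-SVP to ωB97M-V/def2-TZVP//B3LYP-D3(BJ)/def2-SVP the barrier, counted from the separated molecules, rises by 6.8 kcal/mol; both barriers are in electronic energy in the gas phase.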